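`O=[C:1]=[CH:3]F.CO[C:4](OC)=[CH2:9]`

Fluorine stands on C3 of the ketene `O=[C:1]=[CH:3]F`, directly bonded to C1, the carbon that carries the oxygen, and two methoxy groups stand on C4 of the alkene `[CH2:9]=[C:4](OC)OC`, whose other end, C9, is a methylene group. The step as drawn is `O=[C:1]=[CH:3]F.CO[C:4](OC)=[CH2:9]>>CO[C:4]1(OC)[C@@H:3](F)[C:1](=O)[CH2:9]1`. The step drawn here, read from left to right, is a [2+2] cycloaddition of a ketene with an alkene to a cyclobutanone. The left side holds these two separate molecules, and the right side holds one, `CO[C:4]1(OC)[CH2:9][C:1](=O)[C@@H:3]1F`, with a four-membered ring. Two bonds form: C3-C4 joins the fluorine-bearing carbon of the ketene to the dimethoxy carbon of the alkene, and C1-C9 joins the carbonyl carbon to the methylene end. C3-C1, drawn double on the left, drops to a single bond, and C9-C4, also drawn double there, drops to a single bond. C1 has two bonded neighbours on the left, and the new bond to C9 gives it a third. At C4 the new bond to C3 completes a set of four single bonds, two of them to the oxygens of the methoxy groups. At C3 the new bond to C4 gives a carbon with four different substituents, a stereocentre that the product drawing specifies as one configuration. Neither side carries a formal charge on any atom. A reaction energy here is the product side's energy less the reactant side's, taken between the separate, relaxed molecules of the two sides; geometries, harmonic frequencies and energies are all computed at B3LYP-D3(BJ)/def2-SVP in the gas phase; in this class two molecules become one. A correction of +3.5 kcal/mol leads from this step's reaction energy of -38.0 kcal/mol in electronic energy to -34.5 kcal/mol with zero-point energy. Every vibration keeps some energy even at absolute zero, its zero-point energy; one molecule made from two has more vibrations than the two had together. Whatever the class, over 22,029 computed steps in which two molecules become one, the largest with 28 non-hydrogen atoms, the middle one of the corrections is +4.5 kcal/mol; four in five stay between +3.4 kcal/mol and +5.6 kcal/mol; for a step whose class is not counted, that gives: electronic reaction energy plus 4.5 kcal/mol, margin 1.1 kcal/mol. That count is mostly of cycloadditions, though, and a whole class of any kind can lie outside its margin. Narrowed to this class (85 counted steps) the median correction is +4.1 kcal/mol and four in five fall between +3.5 kcal/mol and +5.0 kcal/mol; the step told here stands at the lower end of that range. For a further step of the class: add 4.1 kcal/mol to its electronic reaction energy to obtain the one with zero-point energy; margin 0.9 kcal/mol, as far as that range reaches from the median; it is the correction's spread that the margin measures: how accurate the reaction energy is at this level is another matter. For this step the coarser estimate is -33.5 kcal/mol, the computed value -34.5 kcal/mol: 1.0 kcal/mol away, inside the coarser rule's margin of 1.1 kcal/mol. With the class's median instead, -38.0 kcal/mol plus 4.1 kcal/mol makes -33.9 kcal/mol, 0.6 kcal/mol away from the computed -34.5 kcal/mol, inside the class's margin of 0.9 kcal/mol; here the class's rule comes nearer.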